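Take a look at the two dienes as drawn, `[CH2:6]=[CH:3]/[CH:2]=[CH:4]/C(F)(F)F` and `[CH2:6]=[CH:3]/[CH:2]=[CH:4]/c1ccco1`, and at their common partner `[CH2:7]=[CH:8]C=O`. What differs between the two reactions? One group on C4: a trifluoromethyl group in one member, a 2-furyl ring in the other. And where does that group sit? Directly on a reacting atom, at one end of the diene. The aldehyde group of the partner sits on C8, the atom that C4 must bond to.

Now trace the bonds with me. C6-C7 and C4-C8 form, C3-C2 rises to a double bond, and C6-C3, C2-C4 and C7-C8 each drop to a single bond. In both members the reacting atoms form a ring of six atoms at the transition state, which is exo, with the aldehyde's carbonyl group s-cis to the reacting double bond C7-C8.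

What would you guess from the structures alone? The forecaster reasoned that the 2-furyl ring would feed electron density into the diene. That should raise the occupied orbital of the diene toward the vacant orbital of the partner. The forecaster also expected the ring to spread the positive character developing at C4. The trifluoromethyl group was expected to do the opposite, pulling density away and offering no such relief. The forecaster concluded that the 2-furyl member would have the lower barrier, and it put a figure on the gap.

What follows is electronic energy at ωB97M-V/def2-TZVP on geometries from B3LYP-D3(BJ)/def2-SVP in the gas phase wherever nothing else is named, with each barrier counted from the separated molecules. Now the direction: the blind forecast that the 2-furyl member would have the lower barrier holds: the barrier in electronic energy above the separated molecules at ωB97M-V/def2-TZVP//B3LYP-D3(BJ)/def2-SVP in the gas phase for the trifluoromethyl member, 18.0 kcal/mol, is higher than that for the 2-furyl member, 16.3 kcal/mol. On the size, the blind forecast of 5.0 kcal/mol for the gap by which the 2-furyl member would lie below the other, both barriers taken in electronic energy above the separated molecules at ωB97M-V/def2-TZVP//B3LYP-D3(BJ)/def2-SVP in the gas phase, came out 3.3 kcal/mol too large. The barrier in electronic energy above the separated molecules at ωB97M-V/def2-TZVP//B3LYP-D3(BJ)/def2-SVP in the gas phase of the 2-furyl member lies 1.7 kcal/mol below that of the trifluoromethyl member.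

Let us open up each transition state. The bond orders are of Wiberg's kind, in the IAO basis and the charges are IAO charges, at B3LYP-D3(BJ)/def2-SVP. Which bond do you ask about at the start? The one on the carbon that carries the changed group, C4-C8. The share of its change in bond order that C4-C8 has made at the transition state of the 2-furyl member, 17%, is smaller than that at the transition state of the trifluoromethyl member, 24%. And the two atoms at the ends of that bond? The charge on C4 at the transition state of the trifluoromethyl member, -0.18 e, is more negative than that at the transition state of the 2-furyl member, -0.12 e, and the charge on C8 at the transition state of the trifluoromethyl member, -0.19 e, is more positive than that at the transition state of the 2-furyl member, -0.22 e.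

What about the other new bond, at the far end of the diene? The two members are about the same in the share of its change in bond order that C6-C7 has made, the charge on C6 and the charge on C7, all at the transition state. How do the two new bonds stand within each member? C6-C7 is further along than C4-C8 at the transition state of the trifluoromethyl member, and at the transition state of the 2-furyl member, C6-C7 is further along than C4-C8. Where on the path do these saddle points lie? The transition state is early in both members.

Where does the step end? The reaction energy in electronic energy between the separate, relaxed molecules of the two sides at ωB97M-V/def2-TZVP//B3LYP-D3(BJ)/def2-SVP in the gas phase for the trifluoromethyl member, -46.7 kcal/mol, is lower than that for the 2-furyl member, -41.5 kcal/mol.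

One last question for you: what do the two barriers look like on the geometry's own method? The barrier in electronic energy above the separated molecules at B3LYP-D3(BJ)/def2-SVP in the gas phase for the trifluoromethyl member, 10.1 kcal/mol, is higher than that for the 2-furyl member, 8.2 kcal/mol.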